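`[CH:7]#[N+:1][NH-:8].C[C:9](C)=[CH2:4]`

Student: If I quote a barrier for this cycloaddition, how does the number depend on the level at which it is evaluated?

Tutor: Start with the ring in which the bonds change. At the saddle point the reacting atoms C7, N1, N8, C9 and C4 form a ring of five atoms. Three of them come from `[CH:7]#[N+:1][NH-:8]`, where N1 carries the formal positive charge and N8 the negative one. The other two are the alkene carbons of `C[C:9](C)=[CH2:4]`: C4 is the methylene end and C9 bears the two methyl groups. Two new bonds close the ring: C7-C4 forms, and N8-C9 forms. Within the partners, C7-N1 drops to a double bond, and C4-C9 drops to a single bond. The result is `C[C:9]1(C)[NH:8][N:1]=[CH:7][CH2:4]1`, with the two methyl groups on the carbon next to the ring nitrogen that holds a hydrogen.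

The saddle point and the minima on both sides were optimised at B3LYP-D3(BJ)/def2-SVP; each other level is a single point on those geometries. That leaves your question in a sharper form. How high is the barrier at the geometry's own level? What does each of the other two levels give for it? How much energy does the ring closure release at each of them?

One convention comes before any energy: what follows is electronic energy at B3LYP-D3(BJ)/def2-SVP in the gas phase wherever nothing else is named, with each barrier counted from the separated molecules. For the climb to the saddle point, the barrier in electronic energy above the separated molecules in the gas phase, always with the saddle point and the minima on both sides as optimised at B3LYP-D3(BJ)/def2-SVP, comes to 5.9 kcal/mol at B3LYP-D3(BJ)/def2-SVP, 11.6 kcal/mol at B3LYP/def2-SVP and 11.1 kcal/mol at ωB97X-D/def2-TZVP.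

Now the reaction energies. At the geometry's own level the calculation finds a -63.0 kcal/mol reaction energy in electronic energy between the separate, relaxed molecules of the two sides at B3LYP-D3(BJ)/def2-SVP in the gas phase. The next level gives a -57.2 kcal/mol reaction energy in electronic energy between the separate, relaxed molecules of the two sides at B3LYP/def2-SVP//B3LYP-D3(BJ)/def2-SVP in the gas phase. The third has a -65.8 kcal/mol reaction energy in electronic energy between the separate, relaxed molecules of the two sides at ωB97X-D/def2-TZVP//B3LYP-D3(BJ)/def2-SVP in the gas phase.

Finally the shifts of the barrier, in the same order of levels. Set against B3LYP-D3(BJ)/def2-SVP, B3LYP/def2-SVP//B3LYP-D3(BJ)/def2-SVP raises the barrier, counted from the separated molecules, by 5.7 kcal/mol, both in electronic energy in the gas phase. Set against B3LYP-D3(BJ)/def2-SVP, ωB97X-D/def2-TZVP//B3LYP-D3(BJ)/def2-SVP raises the barrier, counted from the separated molecules, by 5.2 kcal/mol, both in electronic energy in the gas phase.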